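The bonds at stake in `CC(C)(c1ccc(F)cc1)[C:6]#[CH:5].C[S:3][OH:4]>>CC(C)(c1ccc(F)cc1)/[CH:6]=[CH:5]/[S@:3](C)=[O:4]` are C6-H4 and C5-S3, which form, and O4-H4, which breaks. As drawn, from left to right, this step is a syn addition of a sulfenic acid to an alkyne over five centres, giving the vinyl sulfoxide. The alkyne `[CH:5]#[C:6]C(C)(C)c1ccc(F)cc1` is terminal: C5 carries one hydrogen, and C6 carries a quaternary carbon. That carbon bears two methyl groups and a phenyl ring with fluorine at the para position. The sulfenic acid `C[S:3][OH:4]` is an open chain of a methyl group, S3, O4 and H4, with sulfur bonded to carbon and oxygen, and oxygen bonded to sulfur and hydrogen. One molecule of the acid delivers both new partners to the alkyne: S3 goes to the terminal carbon C5, and H4, taken from O4, goes to the internal carbon C6. In the vinyl sulfoxide `C[S@:3](=[O:4])/[CH:5]=[CH:6]/C(C)(C)c1ccc(F)cc1`, C6-C5 is a double bond where the alkyne has a triple bond, with C5 bearing S3 and its original hydrogen, and C6 bearing the former H4 and the quaternary carbon. S3 and the quaternary carbon stand trans across that double bond as drawn. S3 now bears the methyl group, C5 and O4; its link to O4 is drawn as a double bond, O4 carries no hydrogen, and the sulfur is drawn as a stereocentre of defined configuration. Counted from the separated molecules: electronic energies, gas phase, geometries from B3LYP-D3(BJ)/def2-SVP throughout. This step's barrier reads 15.9 kcal/mol at M06-2X/def2-TZVP and 15.0 kcal/mol at ωB97M-V/def2-TZVP, a move by -0.9 kcal/mol. The median move among 338 steps of its class computed alike is -0.6 kcal/mol; the middle eight tenths reach from -1.1 kcal/mol to -0.3 kcal/mol: this step lies inside that span. For a next step computed alike, put the ωB97M-V/def2-TZVP barrier at the M06-2X/def2-TZVP barrier plus the class's median, allowance 0.5 kcal/mol: among the steps counted the allowance covered eight of ten or more. By themselves this step's two barriers differ by 0.9 kcal/mol; once the median is added the distance is 0.3 kcal/mol (the sum: 15.3 kcal/mol): within the allowance. This step is itself among the 338 steps counted.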